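Two carbon atoms carry the bonds that break in `C[Si](C)(C)[C:7]1=[CH:1][C@H:11]2[N:3]=[N:10][C@:9]1(C)[N:2]=[N:8]2>>C[Si](C)(C)[c:7]1[c:9](C)[n:10][n:3][cH:11][cH:1]1.[N:8]#[N:2]`: C9, which bears a methyl group and stands next to C7 with its trimethylsilyl group, and C11, which bears a hydrogen. As drawn, from left to right, this step is a retro-Diels-Alder loss of dinitrogen from the bicyclic adduct of an azine and an alkyne. The reactant, `C[Si](C)(C)[C:7]1=[CH:1][C@H:11]2[N:3]=[N:10][C@:9]1(C)[N:2]=[N:8]2`, is a bicycle with C9 and C11 as its bridgeheads, spanned by three bridges of two atoms each: C7 and C1, joined by a double bond; N3 and N10, joined by a double bond; and N2 and N8, joined by a double bond. Both bridgeheads are drawn with a defined configuration. One product, `C[c:9]1[n:10][n:3][cH:11][cH:1][c:7]1[Si](C)(C)C`, is a pyridazine, a six-membered ring of C7, C9, N10, N3, C11 and C1 in which the two nitrogen atoms are neighbours and neither C9 nor C11 is a stereocentre any longer. The other product, `[N:8]#[N:2]`, is dinitrogen, N2 and N8 bound to each other alone. The bonds that are gone are C9-N2 and N8-C11, and no bond appears between atoms that were unbonded in the reactant. N2-N8 rises to a triple bond. C9-N10, C11-N3, C9-C7 and C11-C1, each drawn single in the reactant, gain double-bond character. The level is B3LYP-D3(BJ)/def2-SVP in the gas phase, for geometries and harmonic frequencies too; throughout this class one molecule becomes two; the two reaction energies told here are taken between the separate, relaxed molecules of the two sides, as the product side's energy less the reactant side's; 298.15 K, every species an ideal gas at 1 atm. This step's reaction energy is -56.0 kcal/mol in electronic energy and -69.2 kcal/mol in free energy: a correction of -13.2 kcal/mol. -12.4 kcal/mol is the entropy term by itself: splitting one molecule into two trades vibration for translation and rotation; the rest of the correction, -0.8 kcal/mol, is zero-point energy and thermal enthalpy. Over all 8,144 computed steps in which one molecule becomes two, whatever their class, none larger than 24 non-hydrogen atoms, the median of the corrections is -15.1 kcal/mol and four in five fall between -17.1 kcal/mol and -13.3 kcal/mol; for a step whose class is not counted, that gives: electronic reaction energy less 15.1 kcal/mol, margin 2.0 kcal/mol. The margin is too narrow for some kinds of splitting, though, which take off about 18 kcal/mol. Within the class, over 44 counted steps, the correction has its median at -13.4 kcal/mol; -14.2 kcal/mol to -13.1 kcal/mol holds four of five; this step lies inside that range. The reaction energy in free energy of a further step of this class is estimated by its electronic reaction energy less 13.4 kcal/mol, the margin being 0.8 kcal/mol, as far as that range reaches from the median; a margin here is on the correction alone, not on the reaction energy's own accuracy. Here the rule by the count of molecules yields -71.1 kcal/mol and the calculation -69.2 kcal/mol: a gap of 1.9 kcal/mol, inside that rule's margin of 2.0 kcal/mol. With the class known, -56.0 kcal/mol less 13.4 kcal/mol comes to -69.4 kcal/mol, which leaves 0.2 kcal/mol to the computed -69.2 kcal/mol, inside the class's margin of 0.8 kcal/mol; the nearer estimate is the class's.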